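The reactant `C[C:1](C)([OH:5])[C:2](C)(C)[CH:9]=O` places two fully substituted carbons side by side. C1 bears a hydroxyl group through O5 and two methyl groups. C2 bears two methyl groups and the aldehyde carbon C9. The same molecule, labelled for the second channel, is `C[C:1](O)([CH3:3])[C:2](C)(C)[CH:9]=O`; here one of the methyl carbons on C1 is called C3.

The fork lies in the group that C1 gives up to C9. In channel 1, `C[C:1](C)([OH:5])[C:2](C)(C)[CH:9]=O>>C[C:1](C)=[C:2](C)C.O=[CH:9][OH:5]`, C9-O5 forms, C2-C9 breaks and C1-O5 breaks. The products are the alkene `CC(C)=C(C)C` and the acid `O=CO`. In channel 2, `C[C:1](O)([CH3:3])[C:2](C)(C)[CH:9]=O>>C[C:1](O)=[C:2](C)C.O=[CH:9][CH3:3]`, C3-C9 forms, C1-C3 breaks and C2-C9 breaks. The products are the enol `C[C:2](C)=[C:1](C)O` and the aldehyde `CC=O`. In either channel C1-C2 rises to a double bond, and the reacting atoms form a ring of four atoms at the transition state.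

From the structures alone, the forecaster expected that both barriers would be raised by the four-membered arrangement. The forecaster reasoned that an oxygen lone pair could begin the new bond to the aldehyde carbon while the old bond to oxygen was still largely intact. It reasoned that a methyl carbon has no such pair and would have to swing over with its bonding pair. The forecaster argued that the products of the hydroxyl transfer should be the more stable pair, and that the transition state should inherit part of this advantage. To the forecaster the enol of the methyl transfer should be a poor product, and its hydroxyl group was thought to help the reorganisation little. The forecaster expected that the hydroxyl transfer would have the lower barrier, by a clear margin.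

A word on conventions comes before the energies: unless something else is named, an energy here is an electronic energy at B3LYP-D3/TZVP in the gas phase, and a barrier is counted from the reactant as the data set optimised it on its own. The energies are the RGD1 data set's own, at B3LYP-D3/TZVP; the set assigned each saddle point to its reaction with a trained classifier and reports no path followed from any of them at a DFT level; bond orders and charges are ours, at B3LYP-D3(BJ)/def2-SVP on the data set's geometries. On the ranking of the two barriers, the blind forecast that channel 1 would have the lower barrier holds: the barrier in electronic energy at B3LYP-D3/TZVP in the gas phase (above the reactant as the data set optimised it on its own) on channel 2, 69.1 kcal/mol, is higher than that on channel 1, 49.1 kcal/mol. In the verdict of the calculation, channel 1 has the lower barrier of the two channels told here, and the barrier in electronic energy at B3LYP-D3/TZVP in the gas phase (above the reactant as the data set optimised it on its own) of channel 2 lies 20.0 kcal/mol above that of channel 1. The blind forecast of 15.0 kcal/mol for the gap by which channel 1 would lie below the other, both barriers taken in electronic energy at B3LYP-D3/TZVP in the gas phase (above the reactant as the data set optimised it on its own), came out 5.0 kcal/mol too small.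

The product sides differ as well: the reaction energy in electronic energy at B3LYP-D3/TZVP in the gas phase (between the molecules of the two sides, each as the data set optimised it on its own) on channel 2, 16.6 kcal/mol, is higher than that on channel 1, 7.0 kcal/mol.

What sets the two saddle points apart is read from the bonds and the charges; bond orders are Wiberg bond orders in the IAO basis and charges are IAO charges, at B3LYP-D3(BJ)/def2-SVP on the data set's geometries. For channel 1 the analysis finds that C1-O5 has made 72% of its change in bond order at the transition state of channel 1, that C9-O5 has made 58% of its change in bond order, and that C2-C9 has made 32% of its change in bond order. Accordingly, at the transition state of channel 1, C9-O5 is further along than C2-C9, and at the transition state of channel 1, C1-O5 is further along than C2-C9. The forecaster's picture of the new bond forming with the old bond to oxygen still largely intact does not hold at this transition state, where C1-O5 is further along than C9-O5. The charges of the four ring atoms there are -0.59 e on O5 at the transition state of channel 1, 0.28 e on C1 and 0.32 e on C9, with -0.04 e on C2.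

For channel 2 the same analysis says that C1-C3 has made 74% of its change in bond order at the transition state of channel 2, that C3-C9 has made 52% of its change in bond order, and that C2-C9 has made 15% of its change in bond order. In the comparison of these shares, at the transition state of channel 2, C3-C9 is further along than C2-C9, and C1-C3 is further along than C2-C9 at the transition state of channel 2. The ring atoms carry -0.52 e on C3 at the transition state of channel 2, 0.36 e on C1 and 0.20 e on C9, with -0.03 e on C2. As to position between the two sides, the transition state is central in both channels.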